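The bonds to be made in `C/[N+:7]([CH2-:8])=[CH:2]/[C:4](C)=[O:9].C[C:6]#[C:5]c1ncco1>>C[N:7]1[CH2:8][C:6](C)=[C:5](c2ncco2)[C@@H:2]1[C:4](C)=[O:9]` are C2-C5 and C8-C6, and as drawn none is broken. C2 and C8 are two of the carbons joined to N7 in `[CH2-:8]/[N+:7](C)=[CH:2]\[C:4](C)=[O:9]`, and C2 also carries the acetyl group through C4. C5 and C6 are the two carbons of the triple bond in `C[C:6]#[C:5]c1ncco1`: C5 carries the oxazole ring and C6 a methyl group. C5-C6 drops to a double bond, and C2-N7 to a single bond. The five-membered ring of the product `C[C:4](=[O:9])[C@H:2]1[C:5](c2ncco2)=[C:6](C)[CH2:8][N:7]1C` holds N7, C8, C6, C5 and C2.

As drawn, from left to right, this step is a 1,3-dipolar cycloaddition of an azomethine ylide to an alkyne.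

At which level was this path found? The saddle point and the minima on both sides were optimised at B3LYP-D3(BJ)/def2-SVP, in the gas phase, and in the transition state the acetyl carbonyl group is s-cis to the reacting C2-N7 double bond. The other two levels are single points on those geometries.

How high is the barrier at the geometry's own level? Here unless something else is named, an energy here is an electronic energy at B3LYP-D3(BJ)/def2-SVP in the gas phase and a barrier is counted from the complex of the two partners. The two partners have to cross a barrier of 13.1 kcal/mol in electronic energy above the complex of the two partners at B3LYP-D3(BJ)/def2-SVP in the gas phase.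

What does a single point with another basis set make of this saddle point? The calculation gives a barrier of 11.9 kcal/mol in electronic energy above the complex of the two partners at B3LYP-D3(BJ)/6-31G(d)//B3LYP-D3(BJ)/def2-SVP in the gas phase.

And a single point with another functional and another basis set? For the same saddle point, this last level yields a barrier of 12.0 kcal/mol in electronic energy above the complex of the two partners at PBE0-D3(BJ)/def2-TZVP//B3LYP-D3(BJ)/def2-SVP in the gas phase.

What does the whole step come to at each level? The geometry's own level gives a -55.5 kcal/mol reaction energy in electronic energy between the minima at the two ends of the path at B3LYP-D3(BJ)/def2-SVP in the gas phase. The first single point comes to a -58.0 kcal/mol reaction energy in electronic energy between the minima at the two ends of the path at B3LYP-D3(BJ)/6-31G(d)//B3LYP-D3(BJ)/def2-SVP in the gas phase. The second has a -62.6 kcal/mol reaction energy in electronic energy between the minima at the two ends of the path at PBE0-D3(BJ)/def2-TZVP//B3LYP-D3(BJ)/def2-SVP in the gas phase.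

How far does each single-point barrier stand from the barrier at the geometry's own level? With B3LYP-D3(BJ)/def2-SVP as the reference, B3LYP-D3(BJ)/6-31G(d)//B3LYP-D3(BJ)/def2-SVP gives a barrier, counted from the complex of the two partners, that is 1.2 kcal/mol lower, in electronic energy in the gas phase. For the remaining single point, with B3LYP-D3(BJ)/def2-SVP as the reference, PBE0-D3(BJ)/def2-TZVP//B3LYP-D3(BJ)/def2-SVP gives a barrier, counted from the complex of the two partners, that is 1.1 kcal/mol lower, in electronic energy in the gas phase.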